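The forecaster saw the drawn structures, the bonds that change, the level and the medium, and it saw no number from the calculation. The reaction as drawn is `C[C:5]1=[N+:6]([O-:3])CCC1.c1cc([C:4]#[CH:9])ccn1>>C[C@:5]12CCC[N:6]1[O:3][C:4](c1ccncc1)=[CH:9]2`. The step drawn here, read from left to right, is a 1,3-dipolar cycloaddition of a nitrone to an alkyne. Partner A is `C[C:5]1=[N+:6]([O-:3])CCC1`, which bears O3, C5 and N6, and partner B is `[CH:9]#[C:4]c1ccncc1`, which bears C4 and C9.

In partner A, C5 carries the methyl group and is doubly bonded to N6. N6 bears O3, with a positive formal charge on N6 and a negative one on O3. C5 and N6 share a five-membered ring with three methylene carbons. In partner B, C4 carries the pyridine ring and is triply bonded to the terminal carbon C9. Two bonds form, C5-C9 and O3-C4, and they close a new five-membered ring of C5, C9, C4, O3 and N6. C5-N6 drops to a single bond, and C4 and C9 stay joined by a double bond.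

The forecaster reasoned that the terminal carbon C9 would carry the larger orbital coefficient. It expected C5-C9 to be the shorter of the two forming bonds at the transition state, with the methyl group on C5 stretching that distance a little. The forecaster reasoned that the linear alkyne would have to bend on the way to the barrier. It judged that the extra substitution on the nitrone and the activation by the pyridine ring would roughly offset each other. The forecaster mistakenly pictured both carbons pyramidalizing at the transition state, though of the reacting carbons only C5 can do so, while the alkyne carbons bend. It concluded that the transition state would sit midway along the path.

Now the calculation, beginning with the geometry. The ring taking shape at the transition state has five atoms, and along the path the bonds change in one stage. The optimised structure shows C5-C9 measuring 2.12 Å at the transition state. The forecast of 2.22 Å for C5-C9 was 0.10 Å too long, which counts as a hit. Across the ring stands O3-C4 measuring 2.19 Å. The forecast of 2.32 Å for O3-C4 was 0.13 Å too long, which counts as a hit. For scale, the path ends with C5-C9 measuring 1.51 Å at the product end of the path and O3-C4 measuring 1.36 Å.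

Distances alone leave open how far the bonding has come. For that question, charges are IAO charges and bond orders are Wiberg bond orders in the IAO basis, at B3LYP-D3(BJ)/def2-SVP. The computed structure carries a bond order of 0.37 for C5-C9 at the transition state and a bond order of 0.27 for O3-C4. The existing bonds of the ring show a bond order of 1.30 for C5-N6, a bond order of 2.42 for C9-C4 and a bond order of 1.25 for N6-O3. C5-C9 stands at 37% of its change in bond order, and O3-C4 stands at 26% of its change in bond order. The two forming bonds have made 32% of their change in bond order on average. The blind forecast that the transition state would be central does not hold: the transition state is early.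

The energies come next, and here the level is ωB97M-V/def2-TZVP//B3LYP-D3(BJ)/def2-SVP in the gas phase, energies are told in electronic energy and a barrier is measured from the separated molecules, save where something else is named. Between the two ends of the step lies a reaction energy of -48.9 kcal/mol between the separate, relaxed molecules of the two sides, in electronic energy at ωB97M-V/def2-TZVP//B3LYP-D3(BJ)/def2-SVP in the gas phase. The cost of reaching the saddle point begins with 15.2 kcal/mol of electronic energy to distort partner A into its transition-state shape at B3LYP-D3(BJ)/def2-SVP in the gas phase. Partner B needs 11.4 kcal/mol of electronic energy to distort partner B into its transition-state shape at B3LYP-D3(BJ)/def2-SVP in the gas phase. Against these stands an electronic interaction energy of -18.8 kcal/mol between the two distorted partners at the transition state at B3LYP-D3(BJ)/def2-SVP in the gas phase. The 15.2 kcal/mol of electronic energy to distort partner A, the 11.4 kcal/mol of electronic energy to distort partner B and the electronic interaction energy of -18.8 kcal/mol between them add up to the barrier of 7.8 kcal/mol in electronic energy above the separated molecules at B3LYP-D3(BJ)/def2-SVP in the gas phase. The climb comes out as a barrier of 12.9 kcal/mol above the separated molecules, in electronic energy at ωB97M-V/def2-TZVP//B3LYP-D3(BJ)/def2-SVP in the gas phase. The blind forecast of 18.0 kcal/mol for the barrier in electronic energy above the separated molecules at ωB97M-V/def2-TZVP//B3LYP-D3(BJ)/def2-SVP in the gas phase was 5.1 kcal/mol too high.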